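`FC(F)(F)O[C:8]([S:6][CH2:4][CH:9]=[CH2:5])=[CH2:7]>>FC(F)(F)O[C:8](=[S:6])[CH2:7][CH2:5][CH:9]=[CH2:4]`

`CC(C)(C)[C:8]([S:6][CH2:4][CH:9]=[CH2:5])=[CH2:7]>>CC(C)(C)[C:8](=[S:6])[CH2:7][CH2:5][CH:9]=[CH2:4]`

One class holds both reactions shown: taken from left to right as drawn, either one is a Claisen-type [3,3]-sigmatropic rearrangement of an allyl vinyl or allyl aryl ether, sulfide or amine.

One swap separates the two reactions: the group on C8 is trifluoromethoxy in the trifluoromethoxy member and tert-butyl in the tert-butyl member. Left-hand side, both members: an allyl vinyl sulfide. S6 links C8 to C4, C8 has a double bond to the methylene end C7, and C4 is bonded to C9, which has a double bond to the methylene end C5. Right-hand side, both members: a thiocarbonyl compound, with C8 doubly bonded to S6 and an open chain from C8 through C7, C5 and C9 to the terminal C4.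

Bond changes, the same in both members. C7-C5 forms; the left-hand side has no such bond. S6-C4 breaks. C8-S6 rises to a double bond, and so does C4-C9. C7-C8 drops to a single bond, and so does C9-C5.

Where the varied group sits: on C8 on each side, so directly on an atom whose bonds change, with S6 and C7 as the neighbours of that atom.

The four reaction energies are electronic energies, computed for the gas phase; the structures of reactants and products were optimised once, at B3LYP-D3(BJ)/def2-SVP, and both levels use them; right-hand side less left-hand side, taken between the reactant and the product, each at its lowest located minimum: that is either member's reaction energy; a difference of 1.0 kcal/mol or less is too close to call; above that, the lower reaction energy is the more negative or less positive one.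

At M06-2X/def2-TZVP the trifluoromethoxy member shows a reaction energy of -9.2 kcal/mol, the tert-butyl member one of -3.5 kcal/mol; the trifluoromethoxy member's reaction energy is the lower of the two, by 5.7 kcal/mol.

The trifluoromethoxy member has a reaction energy of -9.9 kcal/mol at ωB97M-V/def2-TZVP, the tert-butyl member one of -4.3 kcal/mol: a difference of 5.6 kcal/mol, and the trifluoromethoxy member lies lower.

Subtracting the trifluoromethoxy member's reaction energy from the tert-butyl member's gives the energy of a formal exchange: the tert-butyl member's reaction forwards, the trifluoromethoxy member's backwards.

The step from M06-2X/def2-TZVP to ωB97M-V/def2-TZVP changes the reaction energy of the trifluoromethoxy member by -0.7 kcal/mol and that of the tert-butyl member by -0.8 kcal/mol: the difference goes from +5.7 kcal/mol to +5.6 kcal/mol, a change of 0.1 kcal/mol.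

Within the class (1,459 counted pairs from 1,490 reactions), a reaction energy shifts by 2.6 kcal/mol in the median, a difference by 0.3 kcal/mol (sizes only); eight in ten differences change by 0.5 kcal/mol at most; of 1,037 pairs with a lower member at M06-2X/def2-TZVP, that member is still the lower at ωB97M-V/def2-TZVP in 982, the other one in none, and the call is too close in 55; this pair is part of that count.

Looking ahead to the next pair of this class, no correction is applied: the difference at M06-2X/def2-TZVP is taken over at ωB97M-V/def2-TZVP, and eight times out of ten that misses by 0.5 kcal/mol or less; the lower member stays the lower in 982 of 1,037 pairs that can be ranked; the 0.3 kcal/mol of a difference compares with 2.6 kcal/mol for a reaction energy on its own: at least double; the 0.5 kcal/mol reflects how the differences scatter, not how accurate either level is.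

This pair: a change of 0.1 kcal/mol in the difference, within the 0.5 kcal/mol that covers eight pairs in ten; the ranking is the same both times: the trifluoromethoxy member lies lower at M06-2X/def2-TZVP and at ωB97M-V/def2-TZVP.

How often such an estimate holds was counted on some computed cases of the class; for further cases it may hold less often.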